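Start with what you can read off the drawing. Here is the first reaction: `C[C:1](C)=[N+:2]=[N-:9].COC(=O)CC[C:7]#[CH:8]>>COC(=O)CC[C:7]1=[CH:8][C:1](C)(C)[N:2]=[N:9]1`. The diazo carbon C1 carries two methyl groups. At the other end of the diazo group stands the terminal nitrogen N9. The alkyne offers C8, which bears a hydrogen, and C7, which bears a methylene group. Two bonds form, C1-C8 and N9-C7, so a five-membered ring closes.

What differs in the second reaction? The diazo partner, `CC(C)=[N+]=[N-]`, stays, and the alkyne changes. In the (methoxycarbonyl)methyl member, `[CH:8]#[C:7]CCC(=O)OC`, the methylene on C7 carries a second methylene with the ester group. In the isopropoxy member, `[CH:8]#[C:7]COC(C)C`, that same methylene carries an oxygen bearing an isopropyl group. The changed group stands on that methylene, one atom beyond C7, and on no reacting atom.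

What would you forecast from the structures alone? The forecaster reasoned that the diazo compound would act as a nucleophilic dipole. It expected a more electron-poor alkyne to react faster. The forecaster argued that an oxygen on the methylene next to C7 should pull harder on the triple bond than an ester two saturated carbons away. The forecaster expected the two barriers to lie very close and the isopropoxy member to have the marginally lower barrier.

The setting, unless another is named: electronic energy, ωB97M-V/def2-TZVP//B3LYP-D3(BJ)/def2-SVP, the gas phase, with a barrier measured from the separated molecules. The barriers: the blind forecast that the two barriers would come out about the same does not hold: the barrier in electronic energy above the separated molecules at ωB97M-V/def2-TZVP//B3LYP-D3(BJ)/def2-SVP in the gas phase for the isopropoxy member, 10.2 kcal/mol, is lower than that for the (methoxycarbonyl)methyl member, 11.9 kcal/mol. As for the size of the gap, the blind forecast of 0.5 kcal/mol for the gap between the two barriers in electronic energy above the separated molecules at ωB97M-V/def2-TZVP//B3LYP-D3(BJ)/def2-SVP in the gas phase came out 1.2 kcal/mol too small.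

What does the swap of groups do to the barrier? In the calculation, the barrier in electronic energy above the separated molecules at ωB97M-V/def2-TZVP//B3LYP-D3(BJ)/def2-SVP in the gas phase of the isopropoxy member lies 1.7 kcal/mol below that of the (methoxycarbonyl)methyl member.

Now look at each transition state. The bond orders are of Wiberg's kind, in the IAO basis, at B3LYP-D3(BJ)/def2-SVP. Where on the path do you find it? The transition state is early in both members. Your eye goes to N9-C7, on the carbon that holds the changed chain, and then to C1-C8. How far has each bond come, and how evenly do they change? The two members are about the same in the mean share of their change in bond order that the two forming bonds have made, the share of its change in bond order that C1-C8 has made, the share of its change in bond order that N9-C7 has made and the synchronicity, all at the transition state.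

Where does the step end? In the calculation, the reaction energy in electronic energy between the separate, relaxed molecules of the two sides at ωB97M-V/def2-TZVP//B3LYP-D3(BJ)/def2-SVP in the gas phase for the (methoxycarbonyl)methyl member, -61.4 kcal/mol, and that for the isopropoxy member, -61.5 kcal/mol, are about the same.

Finally, take the two barriers again: the barrier in electronic energy above the separated molecules at B3LYP-D3(BJ)/def2-SVP in the gas phase for the (methoxycarbonyl)methyl member, 7.6 kcal/mol, and that for the isopropoxy member, 7.3 kcal/mol, are about the same.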